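The bonds to be made and broken run between the labelled atoms of this reaction: `N#CC[C@H:3]1[CH:4]=[CH:8][CH2:5][O:1][C:9]1=O>>N#CC/[CH:3]=[CH:4]\[CH:8]=[CH2:5].O=[C:9]=[O:1]`. The step drawn here, read from left to right, is a retro-hetero-Diels-Alder loss of carbon dioxide from a 3,6-dihydro-2-pyranone to a diene. Two bonds have to break, C3-C9 and C5-O1, and both belong to the ring of the reactant, `N#CC[C@H]1C=CCOC1=O`. No bond has to be made between atoms that start apart: the other four changes lie between atoms already joined.

That ring has six atoms, in the order C3, C4, C8, C5, O1, C9. C9 is the carbonyl carbon of a cyclic ester. It carries its outer oxygen by a double bond and is singly bonded to O1 and to C3. O1 links C9 to C5, a ring methylene carbon. C5 is joined to C8, and C8 shares the ring's one carbon-carbon double bond with C4. C4 and C8 each bear one hydrogen. C3 is the stereocentre of the molecule: it bears one hydrogen and a side chain, a methylene carrying the cyano group. That side chain takes no part in the bond changes as drawn.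

With C3-C9 and C5-O1 broken, O1-C9 rises to a double bond. C3-C4 and C8-C5 each rise to a double bond, and C4-C8 drops to a single bond. The ring is gone, and two molecules stand in its place. C9 leaves with both oxygens as carbon dioxide, `O=C=O`. The other product is the open-chain diene `[CH2:5]=[CH:8]/[CH:4]=[CH:3]\CC#N`, in which C5 is now a terminal methylene and C3 is a doubly bonded carbon, no longer a stereocentre, with its side chain and C8 drawn on the same side of the C3-C4 double bond.

Both barriers count from the reactant at its lowest located minimum, at B3LYP-D3(BJ)/def2-SVP in the gas phase, with geometries and harmonic frequencies of that level; in this class one molecule passes through the saddle point. Zero-point energy is what a molecule's vibrations keep at absolute zero; a barrier takes in its change from starting point to saddle point. The barrier goes from 46.8 kcal/mol in electronic energy to 44.2 kcal/mol with zero-point energy: by -2.6 kcal/mol. 491 reactions counted for the class: a median correction of -2.5 kcal/mol, four in five between -2.8 kcal/mol and -2.1 kcal/mol. What to try on a further reaction of the class: take off 2.5 kcal/mol, allow a margin of 0.4 kcal/mol; at least four cases in five stayed inside that. Here: 46.8 kcal/mol less 2.5 kcal/mol leaves 44.3 kcal/mol, against 44.2 kcal/mol computed: 0.1 kcal/mol apart, inside the margin.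

How often such an estimate holds was counted on some computed cases of the class; for further cases it may hold less often.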